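Which bonds have to be made and broken, label by label, in `C/[CH:2]=[C:3](C)\[C:1](O)=[CH:7]/O>>C[C@H:2]1[C:3](C)=[C:1](O)[C@@H:7]1O`? The steps of one class all share one pattern of changing bonds between the same elements; in this step a carbon-carbon bond forms, a carbon-carbon single bond becomes a double bond and two carbon-carbon double bonds become single bonds; the members are steps that start from one molecule, taken from a public data set and computed anew. The sorting looks at the changing bonds and at which of them share an atom, at nothing beyond in the molecule; the members hold up to 10 non-hydrogen atoms. Reading the drawing, for my own later use: the reactant is an open chain of four carbons, running C2, C3, C1, C7, with double bonds at C3-C2 and C1-C7 and the single bond C1-C3 between them. It is a diene, and both double bonds are drawn with defined geometry. At the chain ends, C2 carries a methyl group and one hydrogen, and C7 carries a hydroxyl group and one hydrogen. Inside the chain, C3 carries a methyl group and C1 a hydroxyl group. The one bond to make is C7-C2, between the chain ends: C7-C2 forms. Nothing is broken outright: C3-C2 drops to a single bond, C1-C7 drops to a single bond and C1-C3 rises to a double bond. At the saddle point the reacting atoms form a ring of four atoms. The product is a cyclobutene, a four-membered carbon ring with its double bond between C3 and C1, and C2 and C7 are new stereocentres with their configurations given in the drawing. Gas phase, electronic energies, barriers from the minimum at the reactant end of the path; the geometries come from B3LYP-D3(BJ)/def2-SVP. +0.3 kcal/mol: by so much this step's barrier moves from B3LYP/def2-SVP, 49.2 kcal/mol, to B3LYP-D3(BJ)/def2-SVP, 49.5 kcal/mol. The class's own record, 388 steps computed alike: a median move of -0.5 kcal/mol, eight of ten from -1.2 kcal/mol to +0.1 kcal/mol: this step lies over the upper end of that span. Between B3LYP/def2-SVP and B3LYP-D3(BJ)/def2-SVP the class's median move is small, -0.5 kcal/mol: on a next step of this class computed alike it is the allowance that counts: 0.7 kcal/mol around the barrier at B3LYP/def2-SVP with the median added, as in eight of ten or more of these steps. Two distances for this step: 0.3 kcal/mol between its barriers at B3LYP/def2-SVP and at B3LYP-D3(BJ)/def2-SVP as they stand, 0.8 kcal/mol once the median is added (48.7 kcal/mol): the latter is outside the allowance; here the barrier at B3LYP/def2-SVP taken as it is lies nearer than the sum. The 388 steps counted include this step.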